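`O=C(C(F)(F)F)[C:5]1=[CH:10][CH:8]=[CH:1][CH2:9][S:6](=O)(=O)[CH2:2]1`

Two bonds have to be broken and none has to be made between new partners: C9-S6 and C2-S6, in `O=C(C(F)(F)F)[C:5]1=[CH:10][CH:8]=[CH:1][CH2:9][S:6](=O)(=O)[CH2:2]1>>O=C(C(F)(F)F)[C:5](/[CH:10]=[CH:8]\[CH:1]=[CH2:9])=[CH2:2].O=[S:6]=O`.

The step drawn here, read from left to right, is a cheletropic loss of sulfur dioxide from a 2,7-dihydrothiepine 1,1-dioxide to a hexa-1,3,5-triene whose middle double bond is cis along the chain.

Start with the molecule on the left, `O=C([C:5]1=[CH:10][CH:8]=[CH:1][CH2:9][S:6](=O)(=O)[CH2:2]1)C(F)(F)F`. It is a seven-membered ring of six carbons and one sulfur. Walking round it from sulfur gives S6, C2, C5, C10, C8, C1, C9 and back to S6. S6 carries two oxygens, and its two ring neighbours are the methylene carbons C2 and C9. Between those two carbons lies a run of four carbons, drawn with a double bond C10-C5 and a double bond C1-C8, joined by the single bond C8-C10.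

The two sides of the sulfur are different as drawn. C5 bears a trifluoroacetyl group, a ketone carbonyl with a trifluoromethyl group on its other side. That group stands directly next to C2, one of the two carbons bonded to sulfur. C9, the other carbon bonded to sulfur, is attached to C1, and C1 holds one hydrogen and no substituent. C10 and C8 also hold one hydrogen each.

With both links to S6 broken, the sulfur leaves with its two oxygens as sulfur dioxide, `O=S=O`. The carbons open out into the chain of the triene `[CH2:9]=[CH:1]/[CH:8]=[CH:10]\[C:5](=[CH2:2])C(=O)C(F)(F)F`, running C2, C5, C10, C8, C1, C9. Along that chain the drawn bonds change places. C5-C2 rises to a double bond. C8-C10 rises to a double bond. C9-C1 rises to a double bond. C10-C5 drops to a single bond, and C1-C8 drops to a single bond.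

The two methylene carbons become the two ends of the chain. The trifluoroacetyl group stays on C5, which is now the inner carbon of the end double bond C5-C2. The ketone carbonyl is drawn the same on both sides of the arrow, and the hydrogens stay on the carbons that held them. One molecule goes in and two come out.

At B3LYP-D3(BJ)/def2-SVP in the gas phase: electronic energies, counted from the minimum at the reactant end of the path; a bond's progress is the share made of its change in Wiberg bond order between the path's two ends. This step's barrier is 22.1 kcal/mol and its reaction energy +14.0 kcal/mol. The saddle point in numbers: C9-S6 2.36 Å (bond order 0.27) and C2-S6 2.42 Å (bond order 0.25). On the mean the two breaking bonds have come 65% of their way at the saddle point; the 106 steps of its class computed alike show a median of 64%, eight of ten between 59% and 67%: this step lies inside that span. Up to a reaction energy of +12.3 kcal/mol, their median, these steps make up the less uphill half, with saddle points at a median of 63%; the other half at 65%: 2 points apart, the less uphill half the less far along, but step by step the tie is weak (a correlation of +0.47 between reaction energy and progress; under +0.50): in this class the two halves do not part clearly; this step is of the more uphill half. Over 167 classes computed alike the classes' saddle points lie at a median of 26% in the most downhill third of the classes, by their median reaction energies (-107.9 kcal/mol to -35.0 kcal/mol), of 39% in the middle third and of 51% in the third at the uphill end (-7.8 kcal/mol to +38.4 kcal/mol); this step's class, at +12.3 kcal/mol, stands in the last third; for related steps textbooks know this direction, the more downhill the earlier the saddle point, as the Hammond postulate. In this step's class the bonds have come within 5 points of the class's median in eight of ten or more of the steps: so much to allow for on a next step of the class. The def2-SVP basis is too small for the bonds of oxidised sulfur. With the geometries unchanged, a better level, ωB97M-V/def2-TZVP, gives this step a barrier of 38.0 kcal/mol and a reaction energy of +22.4 kcal/mol. At ωB97M-V/def2-TZVP the median reaction energy for this step's class would be about +22 kcal/mol in place of +12.3 kcal/mol.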